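Start with what the drawing tells you: `COC(=O)C[N+:1](=[CH2:3])[O-:4].C1C[CH:5]=[CH:9]O1>>COC(=O)C[N:1]1[CH2:3][C@@H:9]2OCC[C@@H:5]2[O:4]1`. On the left, N1 carries the positive charge and a double bond to C3, a bare methylene end. N1 also holds the negatively charged O4, and a methylene links N1 to the ester group. In the ring partner, C9 bears the ring oxygen and C5 bears a ring methylene, with a double bond between C5 and C9. The step drawn here, read from left to right, is a 1,3-dipolar cycloaddition of a nitrone to an alkene. What has to change? Two bonds form, C3-C9 and O4-C5. C3-N1 drops to a single bond, and C9-C5 drops to a single bond. A new ring of five atoms closes through N1, C3, C9, C5 and O4.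

What would you guess from the drawing alone? The forecaster reasoned, mistakenly, that the ring oxygen on C9 would polarise the double bond so that O4 would seek C5 and C3 would pair with C9; in fact the ring oxygen makes C5 the nucleophilic carbon, so polarity favours the reverse pairing. The forecaster concluded that this supposedly good match should keep the barrier down. It also reasoned that trading double-bond character for two new single bonds should release much energy, with the fused bicycle taking some of it back.

How high is the saddle point? The setting, unless another is named: electronic energy, ωB97M-V/def2-TZVP//B3LYP-D3(BJ)/def2-SVP, the gas phase, with a barrier measured from the separated molecules. The calculation arrives at a barrier that comes to 12.2 kcal/mol in electronic energy above the separated molecules at ωB97M-V/def2-TZVP//B3LYP-D3(BJ)/def2-SVP in the gas phase. The blind forecast of 12.0 kcal/mol for the barrier in electronic energy above the separated molecules at ωB97M-V/def2-TZVP//B3LYP-D3(BJ)/def2-SVP in the gas phase proved 0.2 kcal/mol too low, which counts as a hit.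

Now leave the bare electronic energy and bring in the vibrations. Zero-point energy is the vibrational energy that a molecule keeps even in its lowest vibrational state. With that term you reach a barrier that comes to 13.7 kcal/mol in electronic energy with zero-point energy above the separated molecules at ωB97M-V/def2-TZVP//B3LYP-D3(BJ)/def2-SVP in the gas phase. Enthalpy brings you to a barrier that comes to 12.9 kcal/mol in enthalpy above the separated molecules at ωB97M-V/def2-TZVP//B3LYP-D3(BJ)/def2-SVP in the gas phase. And free energy? Here you meet a barrier that comes to 27.3 kcal/mol in free energy (harmonic, 1 atm) above the separated molecules at ωB97M-V/def2-TZVP//B3LYP-D3(BJ)/def2-SVP in the gas phase. The treatment of the low modes gives a barrier that comes to 27.6 kcal/mol in free energy (low modes after Grimme, 1 atm) above the separated molecules at ωB97M-V/def2-TZVP//B3LYP-D3(BJ)/def2-SVP in the gas phase. What about the standard state? Keep that treatment and you find a barrier that comes to 25.7 kcal/mol in free energy (low modes after Grimme, 1 M) above the separated molecules at ωB97M-V/def2-TZVP//B3LYP-D3(BJ)/def2-SVP in the gas phase.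

From where do you count? So far the zero has been the separated molecules. Put it at the complex that the two partners form, and the same saddle point stands at a barrier that comes to 18.2 kcal/mol in electronic energy above the complex of the two partners at ωB97M-V/def2-TZVP//B3LYP-D3(BJ)/def2-SVP in the gas phase. On the free-energy side you then find a barrier that comes to 20.3 kcal/mol in free energy (low modes after Grimme, 1 atm) above the complex of the two partners at ωB97M-V/def2-TZVP//B3LYP-D3(BJ)/def2-SVP in the gas phase.

Where does the step lead? The step shows a reaction energy of -40.5 kcal/mol in electronic energy between the separate, relaxed molecules of the two sides at ωB97M-V/def2-TZVP//B3LYP-D3(BJ)/def2-SVP in the gas phase. The blind forecast of -28.0 kcal/mol for the reaction energy in electronic energy between the separate, relaxed molecules of the two sides at ωB97M-V/def2-TZVP//B3LYP-D3(BJ)/def2-SVP in the gas phase proved 12.5 kcal/mol too high. The path shows a reaction energy of -33.3 kcal/mol in electronic energy between the minima at the two ends of the path at ωB97M-V/def2-TZVP//B3LYP-D3(BJ)/def2-SVP in the gas phase. The same path shows a reaction energy of -27.0 kcal/mol in electronic energy between the minima at the two ends of the path at B3LYP-D3(BJ)/def2-SVP in the gas phase.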